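`C[C:7]1=[CH:1][CH2:5][C:10](Cc2ccccc2)=[CH:6][CH2:8]1`

A methyl group sits on C7 and a benzyl group on C10 in the reaction as drawn: `C[C:7]1=[CH:1][CH2:5][C:10](Cc2ccccc2)=[CH:6][CH2:8]1>>C[c:7]1[cH:1][cH:5][c:10](Cc2ccccc2)[cH:6][cH:8]1.[H][H]`. As drawn, from left to right, this step is a loss of dihydrogen from a cyclohexa-1,4-diene to an arene.

The reactant is a six-membered carbon ring with two double bonds, C1-C7 and C6-C10. Two ring methylene groups keep these double bonds apart: C5 stands between C1 and C10, and C8 stands between C6 and C7. C5 and C8 lie opposite each other in the ring, as do C7 and C10. Each methylene carbon therefore has one neighbour that bears a hydrogen and one neighbour that bears a carbon substituent: C5 has C1 and the benzyl-bearing C10, and C8 has C6 and the methyl-bearing C7. The benzyl group reaches the ring through its own methylene carbon, and its phenyl ring appears nowhere in the list of changing bonds.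

Each ring methylene carbon gives up one of its two hydrogens. The H5-C5 bond breaks, the C8-H8 bond breaks, and H5-H8 forms as a new bond, which makes dihydrogen the second product. H5 and H8 come from ring carbons three ring bonds apart. Within the ring, C1-C5, C5-C10, C7-C8 and C6-C8, all drawn single in the reactant, gain double-bond character. C1-C7 and C6-C10, drawn double in the reactant, go down in bond order. The new feature of the product `C[c:7]1[cH:1][cH:5][c:10](Cc2ccccc2)[cH:6][cH:8]1` is its benzene ring, in which C5 and C8 each bear one hydrogen.

Both barriers are electronic energies in the gas phase, counted from the reactant at its lowest located minimum, on geometries from B3LYP-D3(BJ)/def2-SVP. Between B3LYP/def2-SVP and B3LYP-D3(BJ)/def2-SVP this step's barrier moves by -2.7 kcal/mol: from 49.9 kcal/mol to 47.2 kcal/mol. For that change the class's median is -2.3 kcal/mol over 73 steps computed alike; eight of ten lie between -2.5 kcal/mol and -1.8 kcal/mol; this step lies under the lower end of that span. For a next step of this class computed alike: add the class's median to the barrier at B3LYP/def2-SVP and allow for 0.5 kcal/mol: so near the sum came to the barrier at B3LYP-D3(BJ)/def2-SVP in eight of ten or more of these steps. For this step too the sum came within the allowance: 47.6 kcal/mol, 0.4 kcal/mol from its barrier at B3LYP-D3(BJ)/def2-SVP.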